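The forecaster pictured a six-membered array on seeing the structures. I follow that thought. The reactant is `C/[CH:1]=[C:2](\C)[CH:4](C)[NH2:7]`. I trace the ring from H1 through C1, C2, C4 and N7 to H7. Six atoms. The whole change is `C/[CH:1]=[C:2](\C)[CH:4](C)[NH2:7]>>[H]/[N:7]=[CH:4]/C.C[C:1]#[C:2]C.[H][H]`.

I list what must happen. C1-H1 breaks. C4-C2 breaks. N7-H7 breaks. H7-H1 forms. That is three bonds lost and one new bond. The fragments are `[H]/N=C/C`, `CC#CC` and `[H][H]`.

Now the forecaster's reasoning. The forecaster reasoned that the missing bonding would come back as new pi bonding in the alkyne and in the imine. The forecaster argued that an alkyne should be costly to create. It reasoned that a carbon-carbon single bond would have to be cleaved outright. The forecaster thought that the two hydrogens would start apart and could meet only if the vinylic hydrogen were bent away. The methyl groups and the nitrogen lone pair were expected to help only mildly. The forecaster concluded that the reaction should cost much energy overall, so the transition state should lie toward the products. A late saddle point was expected. Both bonds to hydrogen were expected to be stretched there. The forecaster reasoned that nitrogen should release its hydrogen readily. For the barrier, the forecaster assumed a value typical of related carbon-carbon cleavages that deliver an alkyne.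

I commit to that picture and move on to the calculation.

What does the ring look like at the saddle point? The calculation gives lengths of 0.90 Å for H7-H1 and 1.62 Å for C1-H1 and 2.38 Å for C4-C2 and 1.47 Å for N7-H7 at the transition state. I set the starting values beside them. The calculation gives a C1-H1 distance of 1.10 Å at the reactant end of the path and an N7-H7 distance of 1.02 Å. The carbon-carbon bond begins from a C4-C2 distance of 1.53 Å. Dihydrogen ends at an H7-H1 distance of 0.77 Å at the product end of the path.

How far has each bond gone? A convention is needed here: by bond order is meant the Wiberg bond order in the IAO basis, by charge the IAO charge, at B3LYP-D3(BJ)/def2-SVP. By the calculation, C1-H1 has made 72% of its change in bond order at the transition state, and N7-H7 has made 67% of its change in bond order. For the carbon skeleton, C4-C2 has made 75% of its change in bond order. For the new bond, H7-H1 has made 59% of its change in bond order. Over the whole ring, on average the four forming and breaking bonds stand at 68% of their change in bond order.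

What moves at the top? The calculation finds a single imaginary frequency of 908i cm-1. In that mode, of the stretching of the four forming and breaking bonds in the imaginary mode, C1-H1 makes up 45%, and of the stretching of the four forming and breaking bonds in the imaginary mode, N7-H7 makes up 34%. As for the course of the path, the path runs in one stage, and along the path C1-H1 and N7-H7 change together.

Now the energy. I fix the convention: unless something else is named, an energy here is an electronic energy at M06-2X/def2-TZVP on geometries from B3LYP-D3(BJ)/def2-SVP in the gas phase, and a barrier is counted from the minimum at the reactant end of the path. The calculation gives a reaction energy of 58.0 kcal/mol in electronic energy between the minima at the two ends of the path at M06-2X/def2-TZVP//B3LYP-D3(BJ)/def2-SVP in the gas phase. For the climb, on this one geometry the barrier in electronic energy above the minimum at the reactant end of the path in the gas phase comes to 96.9 kcal/mol at B3LYP-D3(BJ)/def2-SVP, 104.3 kcal/mol at ωB97M-V/def2-TZVP and 102.7 kcal/mol at M06-2X/def2-TZVP.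

Now the verdicts, one at a time. On the position of the saddle point: the blind forecast that the transition state would be late holds: the saddle point is late. On the bond from carbon to hydrogen: the blind forecast of 1.45 Å for C1-H1 at the transition state came out 0.17 Å too short. On the bond from nitrogen to hydrogen: the forecast of 1.38 Å for N7-H7 came out 0.09 Å too short, which counts as a hit. On the height of the climb: the blind forecast of 66.0 kcal/mol for the barrier in electronic energy above the minimum at the reactant end of the path at M06-2X/def2-TZVP//B3LYP-D3(BJ)/def2-SVP in the gas phase came out 36.7 kcal/mol too low.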